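In `[CH:3]#[C:6]SC` the two carbons of the triple bond are unlike: C6 carries a sulfur atom, which in turn carries a methyl group, while C3 carries only a hydrogen atom. In `[BH:1]1OCCO1` the boron atom B1 belongs to a five-membered ring, bonded to both oxygen atoms of that ring, and its one further substituent is the hydrogen H1. The step as drawn is `CS[C:6]#[CH:3].C1CO[BH:1]O1>>CS/[CH:6]=[CH:3]/[B:1]1OCCO1`.

The step drawn here, read from left to right, is a hydroboration of an alkyne by a free monomeric borane, boron and hydrogen adding to one side over four centres.

Reading the drawing atom by atom, C3-B1 forms, C6-H1 forms and B1-H1 breaks. Boron thus ends up on the carbon that already bears a hydrogen, and H1 ends up on the carbon that bears sulfur. The bond C3-C6 is drawn triple on the left and double on the right.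

The saddle point and the minima on both sides were optimised at B3LYP-D3(BJ)/def2-SVP in the gas phase, and every other level here is a single point on those structures. How high is the barrier at the level that found the geometry? What do the other levels return for that barrier, and what do all of them return for the reaction energy? The discussion concerns this one saddle point and carries no ranking of the levels. The order taken goes by the names: B3LYP/6-31G(d) and M06-2X/6-31G(d) share a basis set, and ωB97X-D/def2-TZVP uses another.

Unless the sentence names something else, read every energy as electronic energy at B3LYP-D3(BJ)/def2-SVP in the gas phase and every barrier as measured from the separated molecules. The optimisation level itself places the saddle point at a barrier that comes to 30.5 kcal/mol above the separated molecules, in electronic energy at B3LYP-D3(BJ)/def2-SVP in the gas phase. The first single point yields a barrier that comes to 36.8 kcal/mol above the separated molecules, in electronic energy at B3LYP/6-31G(d)//B3LYP-D3(BJ)/def2-SVP in the gas phase. The second returns a barrier that comes to 32.5 kcal/mol above the separated molecules, in electronic energy at M06-2X/6-31G(d)//B3LYP-D3(BJ)/def2-SVP in the gas phase. The third arrives at a barrier that comes to 34.0 kcal/mol above the separated molecules, in electronic energy at ωB97X-D/def2-TZVP//B3LYP-D3(BJ)/def2-SVP in the gas phase.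

Now the two ends of the step, taken in the same sequence. The calculation starts from a reaction energy of -58.7 kcal/mol between the separate, relaxed molecules of the two sides, in electronic energy at B3LYP-D3(BJ)/def2-SVP in the gas phase. The first single point yields a reaction energy of -54.2 kcal/mol between the separate, relaxed molecules of the two sides, in electronic energy at B3LYP/6-31G(d)//B3LYP-D3(BJ)/def2-SVP in the gas phase. The second returns a reaction energy of -56.8 kcal/mol between the separate, relaxed molecules of the two sides, in electronic energy at M06-2X/6-31G(d)//B3LYP-D3(BJ)/def2-SVP in the gas phase. The third arrives at a reaction energy of -55.2 kcal/mol between the separate, relaxed molecules of the two sides, in electronic energy at ωB97X-D/def2-TZVP//B3LYP-D3(BJ)/def2-SVP in the gas phase.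

How far does each barrier stand from the one at the level that found the structures? For the first single point, from B3LYP-D3(BJ)/def2-SVP to B3LYP/6-31G(d)//B3LYP-D3(BJ)/def2-SVP the barrier, counted from the separated molecules, rises by 6.3 kcal/mol; both barriers are in electronic energy in the gas phase. For the second, from B3LYP-D3(BJ)/def2-SVP to M06-2X/6-31G(d)//B3LYP-D3(BJ)/def2-SVP the barrier, counted from the separated molecules, rises by 2.0 kcal/mol; both barriers are in electronic energy in the gas phase. For the third, from B3LYP-D3(BJ)/def2-SVP to ωB97X-D/def2-TZVP//B3LYP-D3(BJ)/def2-SVP the barrier, counted from the separated molecules, rises by 3.5 kcal/mol; both barriers are in electronic energy in the gas phase.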